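Let us read the drawing before anything else. The reactant is `C/[N:7]=[C:8](/C)C[N:3](N)[CH3:1]`. N3 carries three things: the methyl carbon C1, an amino group and a methylene group. That methylene group is bonded to C8, the imine carbon, which also bears a methyl group and is double-bonded to N7. N7 has a methyl group of its own. The product is `C[N:7]([C@:8]1(C)C[N:3]1N)[CH3:1]`. There N3, the methylene carbon and C8 make a three-membered ring, and N7 carries two methyl groups, one of them C1.

Which bonds have to change between the two drawings? N3-C8 forms, and this new bond gives the small ring. C1-N7 forms as well. C1-N3 breaks. C8-N7 drops to a single bond. The four reacting atoms, N3, C8, N7 and C1, make a ring of four at the saddle point.

What would one say from the structures alone? A forecaster who saw no numbers reasoned that N3 attacks the imine carbon as a nucleophile. It reasoned that N7 would take up the methyl group that N3 gives away. The forecaster pictured the methyl carbon hanging between two nitrogens in a bent arrangement, one that a carbon transfer should dislike. It thought that attack of nitrogen on an imine carbon should be the easier part, so N3-C8 was expected to be close to a stretched single bond at the transition state. C1-N7 was expected to be long and only partly made there. The forecaster judged that the four-membered geometry and the awkward methyl transfer would be costly, and it expected little help from the driving force. The barrier was therefore expected to be high.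

Now we put the picture at the saddle point beside the two drawings. For the distances the calculation gives N3-C8 at 1.52 Å and C1-N7 at 2.25 Å and C1-N3 at 2.04 Å at the transition state. On the ring-closing bond: the forecast of 1.75 Å for N3-C8 came out 0.23 Å too long. On the new bond to the methyl carbon: the forecast of 2.15 Å for C1-N7 came out 0.10 Å too short, which counts as a hit.

Distances are one measure, and for shares of change we need bond orders. A word on what they are: the bond orders are of Wiberg's kind, in the IAO basis and the charges are IAO charges, at B3LYP-D3(BJ)/def2-SVP on the data set's geometries. For the ring-closing bond the calculation gives an N3-C8 bond order of 0.81 at the transition state, and for the imine bond a C8-N7 bond order of 1.14. The methyl carbon shows a C1-N7 bond order of 0.43 and a C1-N3 bond order of 0.44. In shares of change, N3-C8 has made 85% of its change in bond order, and C1-N7 has made 42% of its change in bond order. For the breaking bond, C1-N3 has made 57% of its change in bond order. On the two forming bonds: the blind forecast that N3-C8 would be further along than C1-N7 at the transition state holds: at the transition state, N3-C8 is further along than C1-N7. Averaged over the step, the three forming and breaking bonds have made 62% of their change in bond order on average at the transition state, and the saddle point is late.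

How is charge spread over the ring of four? The calculation finds N7 with a charge of -0.45 e at the transition state and C8 with a charge of 0.24 e. The methyl carbon appears as C1 with a charge of -0.31 e.

Only now do we ask about energy. The convention for what comes next: the level is B3LYP-D3/TZVP in the gas phase and the energies are given in electronic energy, unless something else is named; a barrier is counted from the reactant as the data set optimised it on its own. The RGD1 data set gives the energies, at B3LYP-D3/TZVP; ours, on the set's geometries, are the bond orders and charges, at B3LYP-D3(BJ)/def2-SVP; the set assigned the saddle point to this reaction with a trained classifier, and it reports no path followed from it at a DFT level. How high is the climb? The calculation gives a barrier in electronic energy at B3LYP-D3/TZVP in the gas phase (above the reactant as the data set optimised it on its own) that comes to 96.7 kcal/mol. On that height: the blind forecast of 45.0 kcal/mol for the barrier in electronic energy at B3LYP-D3/TZVP in the gas phase (above the reactant as the data set optimised it on its own) came out 51.7 kcal/mol too low. How do the two sides compare? The calculation gives a reaction energy in electronic energy at B3LYP-D3/TZVP in the gas phase (between the molecules of the two sides, each as the data set optimised it on its own) that comes to 16.9 kcal/mol. For the way back, from the aziridine to the imine, it gives a 79.8 kcal/mol reverse barrier in electronic energy at B3LYP-D3/TZVP in the gas phase (above the product as the data set optimised it on its own).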